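Look with me at the groups around the reacting atoms in this step: `C[C:4](/C=[C:3](/C)[C:9](=O)[NH2:8])=[O:6]>>C[C:4]1([OH:6])C=[C:3]1C.O=[C:9]=[NH:8]`. You have an open chain with a ketone at C4, where a methyl group and the oxygen O6 sit, and a primary amide at C9, whose nitrogen N8 holds the hydrogen H8. C3 carries a methyl group and the amide carbon C9, and it is one end of a carbon-carbon double bond; the other end, a carbon with one hydrogen, is bonded to C4. The bonds that change in this step: a carbon-carbon bond forms, a hydrogen-oxygen bond forms, a carbon-carbon bond breaks, a hydrogen-nitrogen bond breaks, a carbon-nitrogen single bond becomes a double bond and a carbon-oxygen double bond becomes a single bond; the members of its class, steps that start from one molecule, drawn from a public data set and recomputed here, share this pattern. The class takes in which changing bonds share an atom and leaves out all else in a structure; in size the members go up to 10 non-hydrogen atoms.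

Which atoms meet? C4 and C3 are one carbon apart in the chain, and the new bond C4-C3 closes across that carbon. Where does H8 go? N8-H8 breaks and O6-H8 forms, while C4-O6 drops to a single bond. C9-C3 breaks, and N8-C9 rises to a double bond. At the saddle point the reacting atoms form a ring of six atoms: C3, C4, O6, H8, N8 and C9. What comes out? You get two molecules. The first, `C[C:3]1=C[C:4]1(C)[OH:6]`, holds a new three-membered ring with one carbon-carbon double bond, and C4 now bears a hydroxyl group. The second, `[NH:8]=[C:9]=O`, is isocyanic acid, with C9 doubly bonded to N8 and to its oxygen.

Electronic energies in the gas phase, barriers from the minimum at the reactant end of the path; both levels on geometries from B3LYP-D3(BJ)/def2-SVP. 85.6 kcal/mol at M06-2X/def2-TZVP, 88.5 kcal/mol at ωB97M-V/def2-TZVP: this step's barrier moves by +2.9 kcal/mol between the two. Eight of ten of the 60 steps of its class computed alike show a move between -0.9 kcal/mol and +2.9 kcal/mol, with a median of +0.2 kcal/mol: this step lies at the upper edge of that span. The class's median move is small, +0.2 kcal/mol, so it is the allowance that counts; take the barrier at M06-2X/def2-TZVP of a next step computed alike and add the median of its class; the barrier at ωB97M-V/def2-TZVP should lie within 2.7 kcal/mol of that: the sum lay that near in eight of ten or more of the steps counted. Taken as it is, this step's barrier at M06-2X/def2-TZVP misses the one at ωB97M-V/def2-TZVP by 2.9 kcal/mol; the sum with the median, 85.8 kcal/mol, is 2.7 kcal/mol off, within the allowance. The 60 steps counted include this step.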